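How far along its path has this step come at its saddle point, and does it go with the others of its class?

Take the drawing as it stands and read what sits on the reacting atoms: `CC(=O)[CH:6]=[N+:5]=[N-:3].C[C:9]([N+](=O)[O-])=[CH2:2]>>CC(=O)[C@@H:6]1[N:5]=[N:3][C@@:9](C)([N+](=O)[O-])[CH2:2]1`. The step drawn here, read from left to right, is a 1,3-dipolar cycloaddition of a diazo compound to an alkene.

On the left, the diazo compound has a chain of three atoms: C6, N5 and N3. C6 is the carbon end of that chain. It carries one hydrogen and an acetyl group, and the carbonyl carbon of that group stands right next to C6. N5 is the central atom, drawn with a positive formal charge. N3 is the terminal nitrogen, drawn with a negative formal charge, and it holds no substituent.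

The alkene has its double bond between C2 and C9. C2 is a methylene end, with two hydrogens and no other group. C9 is the substituted end: it bears a methyl group and a nitro group, the latter attached through its nitrogen, and it holds no hydrogen.

Now pair the ends as the product has them. C6-C2 forms as a new bond, joining the carbon with the acetyl group to the methylene end. N3-C9 forms as a new bond, joining the terminal nitrogen to the carbon with the methyl and nitro groups. That makes two bonds that form, and the drawing has none that breaks outright. C6-N5 drops to a single bond, and C2-C9 drops to a single bond. N5-N3 is drawn as a double bond on both sides of the arrow. N5 and N3 carry no formal charge in the product.

The product is a ring of five atoms: C6, N5, N3, C9 and C2. C6 keeps its acetyl group and its hydrogen, C9 keeps its methyl and nitro groups, and C2 is the ring methylene between them. Both C6 and C9 are drawn as stereocentres.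

At the saddle point the reacting atoms form a ring of five atoms. How far have C6-C2 and N3-C9 come at that point?

A bond's progress is the share made of its change in Wiberg bond order from end to end of the path; the energies, electronic, in the gas phase, at B3LYP-D3(BJ)/def2-SVP, count from the complex of the two partners. The barrier comes to 18.6 kcal/mol, the reaction energy to -18.7 kcal/mol. At the saddle point C6-C2 measures 2.11 Å (bond order 0.43) and N3-C9 measures 2.30 Å (bond order 0.26). On the mean the two forming bonds have come 36% of their way at the saddle point; the 657 steps of its class computed alike show a median of 34%, eight of ten between 27% and 39%: this step lies inside that span. These steps split at their median reaction energy, -23.3 kcal/mol: the more downhill half has its saddle points at a median of 32%, the other half at 37%: in this class the bonds have come less far at the saddle points of the more downhill steps; this step is of the less downhill half. Beside two other classes computed alike, from the most downhill on, each with its median reaction energy and the median of how far the bonds have come at its saddle points: 149 steps of the kind a 1,3-dipolar cycloaddition of a nitrile imine to an alkyne: -107.9 kcal/mol, 15%; this step's own class, 657 steps: -23.3 kcal/mol, 34%; 158 steps of the kind a loss of carbon monoxide from a furan-2,3-dione to an alpha-oxoketene: +18.8 kcal/mol, 69%. A next step of this step's class has 7 points to allow for around the class's median: eight of ten or more of its steps keep within that; less far the more downhill that next step is. For steps of this kind the more reliable ωB97M-V/def2-TZVP puts the reaction energy about 8 kcal/mol lower than B3LYP-D3(BJ)/def2-SVP does, which would make it about -27 kcal/mol for this step. At ωB97M-V/def2-TZVP the median reaction energy for this step's class would be about -31 kcal/mol in place of -23.3 kcal/mol.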